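The first thought on seeing the structures goes to the four-carbon chain of one molecule and the carbonyl group of the other: `c1coc(/[CH:8]=[CH:9]/[CH:5]=[CH2:2])c1.c1coc(C[CH:1]=[O:3])n1>>c1coc([C@@H:8]2[CH:9]=[CH:5][CH2:2][O:3][C@@H:1]2Cc2ncco2)c1`. As drawn, from left to right, this step is a hetero-Diels-Alder reaction of a diene with a heterodienophile. Partner A is `[CH2:2]=[CH:5]/[CH:9]=[CH:8]/c1ccco1`, which bears C2, C5, C8 and C9, and partner B is `[O:3]=[CH:1]Cc1ncco1`, which bears C1 and O3. The furan ring stands on C8, and C2 is the unsubstituted methylene end of the chain. C1 is the aldehyde carbon, joined through a methylene group to the oxazole ring. Two bonds form, C8-C1 and C2-O3, so a ring of six atoms closes, one of them oxygen. In the drawn product C9-C5 rises to a double bond, while C8-C9, C5-C2 and C1-O3 each drop to a single bond.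

The forecaster reasoned that partner A would be the electron-rich component and partner B the acceptor. It thought the furan ring on C8 would push the highest occupied orbital of the diene upward. The forecaster reasoned that the empty orbital of partner B should be concentrated on C1. It judged that the oxygen would be the less electrophilic end of the carbonyl bond. The forecaster expected C8-C1 to develop first and to be the shorter of the two new bonds at the transition state. It expected C2-O3 to lag and to remain the longer one. The forecaster reasoned that an uncatalysed aldehyde lacking a strong activating substituent would react reluctantly. It also reasoned that joining two molecules should add an entropic penalty to the free-energy barrier. The forecaster judged that one advanced bond, one lagging bond and a modest driving force should place the transition state near the middle of the path.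

In the calculation the saddle point is endo, with the reacting atoms in a ring of six atoms. The optimised structure has C8-C1 measuring 2.08 Å at the transition state. The forecast of 2.05 Å for C8-C1 came out 0.03 Å too short, which counts as a hit. At the other new bond the geometry shows C2-O3 measuring 1.92 Å. The forecast of 2.45 Å for C2-O3 came out 0.53 Å too long. As a yardstick, the calculation gives C8-C1 measuring 1.55 Å at the product end of the path and C2-O3 measuring 1.41 Å.

The electronic structure of the saddle point comes next. Bond orders are Wiberg bond orders in the IAO basis and charges are IAO charges, at B3LYP-D3(BJ)/def2-SVP. For the new bonds, the bond order of C8-C1 at the transition state, 0.44, and that of C2-O3, 0.44, are about the same. The chain of partner A shows a C9-C5 bond order of 1.49 at the transition state, a C8-C9 bond order of 1.32 and a C5-C2 bond order of 1.39. The carbonyl group of partner B shows a C1-O3 bond order of 1.40. The two forming bonds have made 46% of their change in bond order on average. Now the position on the path. The blind forecast that the transition state would be central holds: this is a central transition state. The new pair has a synchronicity of 0.99 at the transition state, and along the path C8-C1 and C2-O3 change together. Over the whole course of the step, along the path the bonds change in one stage. From the frontier orbitals of the separated molecules, the gap from the HOMO of partner A to the LUMO of partner B at B3LYP-D3(BJ)/def2-SVP, 4.3 eV, is smaller than the gap from the HOMO of partner B to the LUMO of partner A at B3LYP-D3(BJ)/def2-SVP, 5.3 eV.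

The energies remain. The setting, unless another is named: free energy (harmonic, 1 atm), PBE0-D3(BJ)/def2-TZVP//B3LYP-D3(BJ)/def2-SVP, the gas phase, with a barrier measured from the separated molecules. The electronic climb divides between the partners: the 30.0 kcal/mol of electronic energy to distort partner A, the 15.2 kcal/mol of electronic energy to distort partner B and the electronic interaction energy of -26.6 kcal/mol between them add up to the barrier of 18.6 kcal/mol in electronic energy above the separated molecules at B3LYP-D3(BJ)/def2-SVP in the gas phase. Continuum media enter through one example: at B3LYP-D3(BJ)/def2-SVP, in electronic energy, the SMD (solvation model based on density) continuum model of toluene in place of the gas phase raises the barrier, counted from the separated molecules, by 2.0 kcal/mol. A second example follows: at B3LYP-D3(BJ)/def2-SVP, in electronic energy, the SMD (solvation model based on density) continuum model of acetonitrile in place of the gas phase raises the barrier, counted from the separated molecules, by 3.1 kcal/mol. The step as a whole has a reaction energy that comes to -6.1 kcal/mol between the separate, relaxed molecules of the two sides, in free energy (harmonic, 1 atm) at PBE0-D3(BJ)/def2-TZVP//B3LYP-D3(BJ)/def2-SVP in the gas phase. Last comes the free-energy barrier, compared over five levels: the barrier in free energy (harmonic, 1 atm) above the separated molecules in the gas phase, always with the saddle point and the minima on both sides as optimised at B3LYP-D3(BJ)/def2-SVP, comes to 35.6 kcal/mol at B3LYP-D3(BJ)/def2-SVP, 37.8 kcal/mol at M06-2X/6-311+G(d,p), 33.3 kcal/mol at PBE0-D3(BJ)/def2-SVP, 39.9 kcal/mol at ωB97M-V/def2-TZVP and 36.9 kcal/mol at PBE0-D3(BJ)/def2-TZVP. The blind forecast of 34.0 kcal/mol for the barrier in free energy (harmonic, 1 atm) above the separated molecules at PBE0-D3(BJ)/def2-TZVP//B3LYP-D3(BJ)/def2-SVP in the gas phase came out 2.9 kcal/mol too low.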